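`O[C:3](O)=[CH2:8].O=[CH:4][CH3:9]`

The ring of reacting atoms at the saddle point of this step has four atoms, C3, C8, C4 and C9, in that order around it: `O[C:3](O)=[CH2:8].O=[CH:4][CH3:9]>>O=[CH:4][CH2:8][C:3](O)(O)[CH3:9]`. The steps classed with this one are steps that start from two molecules, taken from a public data set and computed anew; they share one pattern of bonds with it: two carbon-carbon bonds form, a carbon-carbon bond breaks and a carbon-carbon double bond becomes a single bond. The sorting looks at the changing bonds and at which of them share an atom, at nothing beyond in the molecules; the members hold up to 10 non-hydrogen atoms.

The left-hand molecule, `[CH2:8]=[C:3](O)O`, is ethene carrying two hydroxyl groups on one carbon: C3 bears both of them and is double-bonded to C8, a methylene end. The right-hand molecule, `[CH3:9][CH:4]=O`, is acetaldehyde: C4 is the carbonyl carbon, with its oxygen and one hydrogen, and C9 is the methyl carbon attached to it. C9-C4 breaks, and C3-C9 forms, joining the methyl group to the carbon with the two hydroxyl groups. C8-C4 forms, joining the methylene end to the carbonyl carbon. C3-C8 drops to a single bond. The product is `[CH3:9][C:3](O)(O)[CH2:8][CH:4]=O`, and its new bonds are C3-C9 and C8-C4: C3 now bears two hydroxyl groups, the methyl group and C8, and C4 is an aldehyde carbon bonded to C8 in place of C9.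

The two barriers are taken from the separated molecules; one level serves throughout, B3LYP-D3(BJ)/def2-SVP, for geometries and harmonic frequencies too; free energies are for ideal gases at 1 atm each, 298.15 K; in this class two molecules meet at the saddle point. Three terms lead from the electronic barrier to the free energy of activation: zero-point energy, thermal enthalpy, and minus the temperature times the entropy, each as a change. For this step the calculation gives 52.2 kcal/mol in electronic energy and 66.1 kcal/mol in free energy: its correction is +13.9 kcal/mol. At the saddle point the two partners travel and tumble as one body; the free motion that is lost shows in the entropy term, +13.9 kcal/mol by itself. Over 186 counted steps of the class: a median correction of +13.8 kcal/mol, +12.2 kcal/mol to +15.2 kcal/mol for four in five; this step's correction lies inside that range. A margin of 1.6 kcal/mol around the electronic barrier plus 13.8 kcal/mol took in at least four in five of these steps: keep it for a further step. On this step the rule predicts 66.0 kcal/mol, the calculation finds 66.1 kcal/mol, 0.1 kcal/mol away, inside the margin.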